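`C/[N:5]=[C:6](\C)[O:1][C:3](=O)c1ccccc1Cl>>C[N:5]([C:6](C)=[O:1])[C:3](=O)c1ccccc1Cl`

`COc1ccc([C:3](=O)[O:1]/[C:6](C)=[N:5]/C)cc1>>COc1ccc([C:3](=O)[N:5](C)[C:6](C)=[O:1])cc1`

The pair shown is made of two reactions of a single class: from left to right as drawn, a Mumm rearrangement each time.

The single change between the two structures: the group on C3 is a 2-chlorophenyl ring in the 2-chlorophenyl member and a 4-methoxyphenyl ring in the 4-methoxyphenyl member. Everything else in the drawings is identical, so I can describe both members at once. Left-hand side, each time: one molecule. C3 is a carbonyl carbon bonded to the ring and to O1, O1 links C3 to C6, C6 carries a methyl group and a double bond to N5, and N5 carries a methyl group. Right-hand side, each time: again one molecule, an isomer of the left-hand one. N5 is now bonded to its methyl group, to C3 and to C6, and C6 is a carbonyl carbon with O1 as its oxygen. Bond changes, the same in both members: N5-C3 is the new bond, and O1-C3 is lost. C6-O1 rises to a double bond. C6-N5 drops to a single bond. Where the changed group sits: the ring is bonded directly to C3, so it stands on an atom whose bonds change, with O1 as the neighbour of C3 on the left and N5 on the right. Inside the ring, the chlorine stands on the carbon next to the one bonded to C3, and the methoxy group stands on the carbon opposite the one bonded to C3.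

Neither the kind of energy nor the level changes: each number is an electronic reaction energy at B3LYP-D3(BJ)/def2-SVP; in the solvent model no structure is relaxed again: reactants and products stand as optimised in the gas phase; one definition serves both members: right-hand side less left-hand side, taken between the reactant and the product, each at its lowest located minimum; lower means more negative or less positive, and a lower member is named only where the two differ by more than 1.0 kcal/mol.

The 2-chlorophenyl member's reaction energy in the gas phase amounts to -20.5 kcal/mol, the 4-methoxyphenyl member's to -15.8 kcal/mol: the 2-chlorophenyl member is lower in reaction energy by 4.7 kcal/mol.

The 2-chlorophenyl member has a reaction energy of -20.5 kcal/mol in a conductor-like polarizable continuum model of toluene, the 4-methoxyphenyl member one of -16.2 kcal/mol; the two differ by 4.3 kcal/mol, with the 2-chlorophenyl member the lower.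

Run the 4-methoxyphenyl member's reaction forwards and the 2-chlorophenyl member's backwards, on paper: the energy of that exchange is the 4-methoxyphenyl member's reaction energy less the 2-chlorophenyl member's.

On going from the gas phase to the conductor-like model of toluene the reaction energy of the 2-chlorophenyl member shifts by 0.0 kcal/mol, the one of the 4-methoxyphenyl member by -0.4 kcal/mol; with its sign, the difference is +4.7 kcal/mol before and +4.3 kcal/mol after the change, 0.4 kcal/mol apart.

The count for this class covers 136 pairs built from 109 reactions: a reaction energy shifts by 0.5 kcal/mol in the median, a difference by 0.3 kcal/mol (sizes only); eight in ten differences change by 0.6 kcal/mol at most; for the 96 pairs that can be ranked in the gas phase, the ranking in the conductor-like model of toluene is the same in 93, reversed in none and too close to call in 3; this pair is part of that count.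

If the pair is a new one of this class, the difference in the conductor-like model of toluene can be put equal to the one in the gas phase, a rule that is off by 0.6 kcal/mol or less eight times out of ten; of the 96 ranked pairs the ranking survives in 93; single reaction energies are shifted more, but less than twice as much: 0.5 kcal/mol against 0.3 kcal/mol in the median; whether the continuum model is right in itself, these counts do not say.

Carried over unchanged, this pair's difference would be off by 0.4 kcal/mol, within the 0.6 kcal/mol allowed; the 2-chlorophenyl member stays the lower member, in the gas phase and in the conductor-like model of toluene.

How often such an estimate holds was counted on some computed cases of the class; for further cases it may hold less often.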